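`O=[C:8]1[O:5][C@H:2]2[CH:6]=[CH:1][C@:9]1(F)[C:4](c1ccco1)=[CH:7]2`

Question: which bonds change in the step drawn below, and what barrier does the calculation give it?

Fluorine and the carbonyl carbon C8 sit on the bridgehead C9 of `O=[C:8]1[O:5][C@H:2]2[CH:6]=[CH:1][C@:9]1(F)[C:4](c1ccco1)=[CH:7]2`, and a furyl group, joined through the carbon next to its oxygen, sits on the neighbouring C4; the products are `O=[C:8]=[O:5]` and `F[c:9]1[cH:1][cH:6][cH:2][cH:7][c:4]1-c1ccco1`. The step drawn here, read from left to right, is a retro-Diels-Alder loss of carbon dioxide from the bicyclic adduct of a 2-pyrone and an alkyne.

The two bridgeheads of the reactant are C9 and C2. C9 has fluorine, C8, C1 and C4 as neighbours, and C2 has one hydrogen, O5, C6 and C7. Three two-atom bridges join these bridgeheads: C8 with O5, C1 with C6, and C4 with C7. The bridge of C8 and O5 is a cyclic ester, with C8 bound to C9 and O5 bound to C2. C1-C6 and C4-C7 are drawn double, and the carbons C9, C1, C6, C2, C7 and C4 form a ring of six atoms. Two bonds break in this step: C9-C8 and C2-O5. O5-C8 rises to a double bond, and the ester bridge leaves as carbon dioxide. The ring of six carbons becomes a benzene ring. C9-C1, C9-C4, C6-C2 and C2-C7, drawn single in the reactant, gain double-bond character, and C1-C6 and C4-C7 become bonds of the benzene ring.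

As its zero a barrier has the reactant at its lowest located minimum; the level is B3LYP-D3(BJ)/def2-SVP throughout, and the kind of energy is electronic; no structure was relaxed in a solvent model: each such model acts on the gas-phase geometries as they are. For this step a barrier of 12.1 kcal/mol in the gas phase stands beside one of 10.5 kcal/mol in a conductor-like polarizable continuum model of acetonitrile: the change of medium shifts the barrier by -1.6 kcal/mol. Taking the 367 counted steps of the class together, the barrier shifts by a median of -1.0 kcal/mol, in eight of ten steps by -1.8 kcal/mol to -0.2 kcal/mol; this step belongs to those counted and lies within that span. For a further step that belongs to this class, to get the barrier in the conductor-like model of acetonitrile, take 1.0 kcal/mol off the one in the gas phase, plus or minus 0.8 kcal/mol (so far does the span reach from its median); such a margin leaves the continuum model's own error aside; more than half of the median shift is margin here (0.8 kcal/mol of 1.0 kcal/mol): the direction carries to a further step, the size much less so. This step's barrier by the rule is 12.1 kcal/mol less 1.0 kcal/mol, which is 11.1 kcal/mol; computed in the conductor-like model of acetonitrile, the barrier is 10.5 kcal/mol, and that leaves 0.6 kcal/mol, inside the margin; with nothing taken off the gap would be 1.6 kcal/mol.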